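Start with the bonds in `C[C:8](=[CH2:4])[CH-:3][N+:6]#[C:9]c1cccc(F)c1>>C[C:8]1=[CH:3][N:6]=[C:9](c2cccc(F)c2)[CH2:4]1`: C9-C4 forms, and no bond breaks. Around that new link the drawing redistributes the rest: C8-C4 drops to a single bond, C3-C8 rises to a double bond, and C9-N6 goes from triple to double. The product `C[C:8]1=[CH:3][N:6]=[C:9](c2cccc(F)c2)[CH2:4]1` holds a five-membered ring. Walking around it gives C3, N6, C9, C4 and C8.

The step drawn here, read from left to right, is a 1,5-electrocyclisation of a C-vinyl nitrile ylide.

Which groups sit on the reacting atoms? C9 carries a phenyl ring with fluorine in a meta position, and C8 carries a methyl group. C4 is a methylene end. C3 has one hydrogen and the formal negative charge, while N6 has the formal positive charge.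

How far apart are the two joining carbons at the saddle point? The optimised structure has a C9-C4 distance of 2.45 Å at the transition state, and the ring ends with a C9-C4 distance of 1.51 Å at the product end of the path.

How much of the bonding has changed by then? Here, the charges are IAO charges and the bond orders are of Wiberg's kind, in the IAO basis, at B3LYP-D3(BJ)/def2-SVP. The new link appears as C9-C4 with a bond order of 0.31 at the transition state, and C9-C4 has covered 24% of the way to its product bond order. Along the chain of the old framework stand C8-C4 with a bond order of 1.56, C3-C8 with a bond order of 1.29 and C9-N6 with a bond order of 1.86. The link drawn single on both sides appears as C3-N6 with a bond order of 1.41.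

Where between reactant and product does this point lie, and does anything interrupt the path? The transition state is early, and the path runs in one stage.

Does charge shift on the two carbons that join? The calculation places -0.05 e on C9 at the reactant end of the path and 0.03 e on C9 at the transition state. At the methylene end it places -0.32 e on C4 at the reactant end of the path and -0.34 e on C4 at the transition state.

How high is the climb to this saddle point? To fix the terms: read every energy as free energy (harmonic, 1 atm) at ωB97M-V/def2-TZVP on geometries from B3LYP-D3(BJ)/def2-SVP in the gas phase unless the sentence names something else, and every barrier as measured from the reactant at its lowest located minimum. With the saddle point and the minima on both sides kept as optimised at B3LYP-D3(BJ)/def2-SVP, the barrier in free energy (harmonic, 1 atm) above the reactant at its lowest located minimum in the gas phase comes to 13.5 kcal/mol at B3LYP-D3(BJ)/def2-SVP, 13.8 kcal/mol at M06-2X/6-311+G(d,p), 13.7 kcal/mol at M06-2X/6-31G(d), 13.0 kcal/mol at ωB97X-D/def2-TZVP and 11.5 kcal/mol at ωB97M-V/def2-TZVP.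

What happens to the climb once a polar continuum surrounds the molecule? The barrier, counted from the reactant at its lowest located minimum, moves by 0.2 kcal/mol, which counts as about the same, on the way from the gas phase into the SMD (solvation model based on density) continuum model of acetonitrile, at B3LYP-D3(BJ)/def2-SVP, in electronic energy.

Where does the step end, once the ring is closed? The calculation arrives at a -46.7 kcal/mol reaction energy in free energy (harmonic, 1 atm) between the reactant and the product, each at its lowest located minimum at ωB97M-V/def2-TZVP//B3LYP-D3(BJ)/def2-SVP in the gas phase.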